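`C1CC1[N+:5](=[CH2:2])[O-:8].CN(C)C(=O)[C:7]#[N:6]`

The bonds that have to be made and broken are read from the labelled atoms C2, N5, O8, C7 and N6 of the reaction as drawn: `C1CC1[N+:5](=[CH2:2])[O-:8].CN(C)C(=O)[C:7]#[N:6]>>CN(C)C(=O)[C:7]1=[N:6][CH2:2][N:5](C2CC2)[O:8]1`. The step drawn here, read from left to right, is a 1,3-dipolar cycloaddition of a nitrone to a cyano group. Two molecules stand on the left side. One is the nitrone `[CH2:2]=[N+:5]([O-:8])C1CC1`, which has a formal positive charge on N5 and a formal negative charge on O8; C2 is its methylene end and carries two hydrogens, and N5 bears a cyclopropyl group. The other is `CN(C)C(=O)[C:7]#[N:6]`, in which C7 and N6 make up the cyano group and C7 bears the dimethylamide group. One molecule stands on the right side: `CN(C)C(=O)[C:7]1=[N:6][CH2:2][N:5](C2CC2)[O:8]1`, which has a five-membered ring of the atoms C7, N6, C2, N5 and O8 and carries no formal charges. Two bonds are new on the product side. C2-N6 forms between the methylene end of the nitrone and the nitrogen of the cyano group, and O8-C7 forms between the nitrone oxygen and the cyano carbon. The drawing shows no pair of atoms losing its connection outright. C2-N5 drops to a single bond, and N6-C7, a triple bond on the left side, stands as a double bond in the ring. Energies, geometries and harmonic frequencies alike come from B3LYP-D3(BJ)/def2-SVP, gas phase; both reaction energies are differences between the separate, relaxed molecules of the two sides, product side less reactant side; the class is one in which two molecules become one. This step's reaction energy is -25.9 kcal/mol in electronic energy and -22.4 kcal/mol with zero-point energy: a correction of +3.5 kcal/mol. The correction is a change in zero-point energy, the energy that every vibration keeps even at absolute zero: where two molecules join, part of their translation and rotation turns into new vibrations, which add to the product side's zero-point energy. Across all classes, over 22,029 computed steps in which two molecules become one (none larger than 28 non-hydrogen atoms), around a median of +4.5 kcal/mol, four in five of the corrections lie from +3.4 kcal/mol to +5.6 kcal/mol; where no class is known, add 4.5 kcal/mol to the electronic reaction energy and keep a margin of 1.1 kcal/mol. That count is mostly of cycloadditions, though, and a whole class of any kind can lie outside its margin. Counting this class alone, 67 steps give a median correction of +3.6 kcal/mol, four in five between +3.3 kcal/mol and +3.8 kcal/mol; this step lies inside that range. Knowing the class sharpens the estimate: add 3.6 kcal/mol to the electronic reaction energy of a further step to reach the one with zero-point energy, margin 0.3 kcal/mol, as far as that range reaches from the median; a margin here is on the correction alone, not on the reaction energy's own accuracy. For this step the coarser estimate is -21.4 kcal/mol, the computed value -22.4 kcal/mol: 1.0 kcal/mol away, inside the coarser rule's margin of 1.1 kcal/mol. The class's rule, worked likewise: -25.9 kcal/mol plus 3.6 kcal/mol gives -22.3 kcal/mol, 0.1 kcal/mol from the computed -22.4 kcal/mol, inside the class's margin of 0.3 kcal/mol; of the two the class's rule lands nearer.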